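`C[C:9](C)=[N+:4]=[N-:2].C[C:1](C)=[CH:3]OC(F)(F)F`

The ring of atoms in which the bonds change has five members at the saddle point, C9, N4, N2, C1 and C3, and the step that builds it is drawn as `C[C:9](C)=[N+:4]=[N-:2].C[C:1](C)=[CH:3]OC(F)(F)F>>C[C:9]1(C)[N:4]=[N:2][C:1](C)(C)[CH:3]1OC(F)(F)F`. As drawn, from left to right, this step is a 1,3-dipolar cycloaddition of a diazo compound to an alkene.

Which atoms does each molecule bring? In `C[C:9](C)=[N+:4]=[N-:2]` the chain runs from C9 through N4 to the terminal nitrogen N2, and C9 carries two methyl groups. In `C[C:1](C)=[CH:3]OC(F)(F)F` a double bond joins C1, which carries two methyl groups, to C3, which carries one hydrogen and the oxygen of the trifluoromethoxy group.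

Which bonds must change? The two ends of the chain have to reach the two carbons of the double bond. C9-C3 forms, and N2-C1 forms. C9-N4 drops to a single bond, and C3-C1 drops to a single bond. The product is `C[C:9]1(C)[N:4]=[N:2][C:1](C)(C)[CH:3]1OC(F)(F)F`, in which C3 still bears the oxygen and C1 still bears its two methyl groups.

Where was the saddle point located? The saddle point and the minima on both sides were optimised at B3LYP-D3(BJ)/def2-SVP. Each other level here is a single point on those geometries: PBE0-D3(BJ)/def2-SVP and ωB97X-D/6-311+G(d,p). What does going to each of them do to the barrier? And what energies stand at each level?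

Before any number, energies are given in electronic energy at B3LYP-D3(BJ)/def2-SVP in the gas phase and a barrier is counted from the separated molecules, unless something else is named.

The shifts come ahead of the barriers. In the calculation, set against B3LYP-D3(BJ)/def2-SVP, PBE0-D3(BJ)/def2-SVP//B3LYP-D3(BJ)/def2-SVP moves the barrier, counted from the separated molecules, by 0.1 kcal/mol: the two values count as about the same; both barriers are in electronic energy in the gas phase.

What happens on going to the remaining level, which has a different name for both its functional and its basis set? For this one, set against B3LYP-D3(BJ)/def2-SVP, ωB97X-D/6-311+G(d,p)//B3LYP-D3(BJ)/def2-SVP raises the barrier, counted from the separated molecules, by 3.1 kcal/mol; both barriers are in electronic energy in the gas phase.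

How high is the barrier itself, level by level, in the same order? The geometry's own level comes up with a barrier of 10.2 kcal/mol at B3LYP-D3(BJ)/def2-SVP in the gas phase, in electronic energy, above the separated molecules. Next comes a barrier of 10.1 kcal/mol at PBE0-D3(BJ)/def2-SVP//B3LYP-D3(BJ)/def2-SVP in the gas phase, in electronic energy, above the separated molecules. The series closes with a barrier of 13.3 kcal/mol at ωB97X-D/6-311+G(d,p)//B3LYP-D3(BJ)/def2-SVP in the gas phase, in electronic energy, above the separated molecules.

What energy lies between the two sides of the step? The optimisation's own level yields a -35.6 kcal/mol reaction energy at B3LYP-D3(BJ)/def2-SVP in the gas phase, in electronic energy, between the separate, relaxed molecules of the two sides. Then stands a -42.7 kcal/mol reaction energy at PBE0-D3(BJ)/def2-SVP//B3LYP-D3(BJ)/def2-SVP in the gas phase, in electronic energy, between the separate, relaxed molecules of the two sides. The remaining single point brings a -42.8 kcal/mol reaction energy at ωB97X-D/6-311+G(d,p)//B3LYP-D3(BJ)/def2-SVP in the gas phase, in electronic energy, between the separate, relaxed molecules of the two sides.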